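On seeing `COc1cccc(-c2cc[n:9]cc2)c1.[CH2:8]1[O:1][O:2]1>>COc1cccc(-c2cc[n+:9]([O-:1])cc2)c1.[CH2:8]=[O:2]`, the forecaster thought of the lone pair of N9 attacking O1 in the three-membered ring.

As drawn, from left to right, this step is an oxidation of a pyridine at nitrogen to its N-oxide by a dioxirane.

Partner A is `COc1cccc(-c2cc[n:9]cc2)c1`, which bears N9, and partner B is `[CH2:8]1[O:1][O:2]1`, which bears O1, O2 and C8. As drawn, N9-O1 forms, O1-O2 and O1-C8 break, and O2-C8 rises to a double bond.

How high should the barrier be? The forecaster reasoned that swapping a weak oxygen-oxygen single bond for a strong carbon-oxygen double bond would make the step strongly downhill. The methoxyphenyl group was expected to make N9 a slightly better nucleophile than plain pyridine, which should lower the barrier slightly. With only two hydrogens on C8, O1 should be open to attack. The forecaster reasoned from these points to a figure for the barrier.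

How should the transition state look? A step so strongly downhill should have its transition state on the reactant side. N9-O1 should still be long there, since the attack would only need to begin pushing electron density into the peroxide antibond. O1-C8 should stay largely intact, because the carbonyl would form after the peroxide bond had opened. The forecaster concluded that a long forming bond, a slightly stretched carbon-oxygen bond and a strongly downhill step meant an early transition state.

What does the climb cost? Unless something else is named, barriers are counted from the separated molecules and given in electronic energy, in the gas phase, at B3LYP-D3(BJ)/def2-SVP. The calculation gives a barrier that comes to 9.3 kcal/mol above the separated molecules, in electronic energy at B3LYP-D3(BJ)/def2-SVP in the gas phase. The blind forecast of 13.0 kcal/mol for the barrier in electronic energy above the separated molecules at B3LYP-D3(BJ)/def2-SVP in the gas phase was 3.7 kcal/mol too high.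

What is that climb made of? The electronic distortion energy of partner A at B3LYP-D3(BJ)/def2-SVP in the gas phase, 1.7 kcal/mol, is smaller than that of partner B, 32.4 kcal/mol. Once distorted, the partners meet with an electronic interaction energy of -24.8 kcal/mol between the two distorted partners at the transition state at B3LYP-D3(BJ)/def2-SVP in the gas phase.

Where does the new bond stand at the saddle point? The optimised structure has an N9-O1 distance of 1.78 Å at the transition state. The forecast of 1.95 Å for N9-O1 was 0.17 Å too long.

What of the ring bonds? The bond to C8 starts from an O1-C8 distance of 1.38 Å at the reactant end of the path and comes to an O1-C8 distance of 1.45 Å at the transition state. The forecast of 1.50 Å for O1-C8 was 0.05 Å too long, which counts as a hit. The peroxide bond begins with an O1-O2 distance of 1.49 Å at the reactant end of the path and comes to an O1-O2 distance of 1.94 Å at the transition state.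

Bonding and charge are the remaining matter. The charges are IAO charges and the bond orders are of Wiberg's kind, in the IAO basis. At the saddle point the structure carries an N9-O1 bond order of 0.51 at the transition state, an O1-O2 bond order of 0.45 and an O1-C8 bond order of 0.84. Between the molecules, partner A has given up 0.48 e of charge at the transition state, and partner B has taken up 0.48 e of charge at the transition state.

How far has the step come at that point? For the forming bond, N9-O1 stands at 40% of its change in bond order at the transition state. Among the breaking bonds, O1-O2 stands at 56% of its change in bond order, and O1-C8 stands at 13% of its change in bond order. Across the step, the three forming and breaking bonds have made 36% of their change in bond order on average. The path runs in one stage. The blind forecast that the transition state would be early holds: this is an early transition state.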